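Look at what is drawn: `O=C(c1c(C)n2ncc(C(Nc3ccccc3)=O)c2[n:6]c1)C.[CH3:1][Br:5]>>c1c(cccc1)NC(=O)c1c2n(nc1)c(C)c(C(=O)C)c[n+:6]2[CH3:1].[Br-:5]`. N6 is a ring nitrogen that carries no hydrogen. One of its ring neighbours is a carbon with a single hydrogen, and the ring carbon beyond that one holds the acetyl group. Its other neighbour is the carbon shared by the two fused rings, and the carbon beyond that one holds the phenyl amide group. On the other partner, C1 carries three hydrogens and Br5. Between the two sides N6-C1 forms and C1-Br5 breaks. In the product N6 bears a formal positive charge and Br5 a formal negative charge. The drawing shows a substitution of halide by the ring nitrogen of a pyridine-type ring.

So what should you ask? How high does the barrier lie? And does one saddle point have only one barrier?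

To put a number on it, note that the measure is gas-phase electronic energy, from the isolated molecules, save where noted. Behind energies and geometries stands OrbMol v2, which is a neural network potential. For this step the saddle point stands at a barrier of 38.8 kcal/mol in electronic energy above the separated molecules. The path started from a single initial conformer.

What happens when you leave bare electronic energy behind? In this case, free energy (low modes after Grimme, 1 atm and 298 K) in place of electronic energy lifts the barrier measured from the separate molecules by 12.2 kcal/mol. The treatment of low modes after Grimme gives each vibration an entropy between that of a harmonic oscillator and that of a free rotor, closer to the rotor the softer the vibration, while zero-point energy and enthalpy stay harmonic. The saddle point now stands at a barrier of 51.0 kcal/mol in free energy above the isolated molecules.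

Now, where do you begin the count? Two partners give you two choices: the molecules apart, or the two lying together as a pair. Here counting from the partners' complex instead of the separated molecules puts 6.0 kcal/mol on the electronic barrier. The saddle point then carries a barrier of 44.8 kcal/mol in electronic energy above the partners' complex. And in free energy? There you get a barrier of 45.8 kcal/mol in free energy above the partners' complex. The potential approximates ωB97M-V with def2-TZVPD.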